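Which groups sit on or next to the reacting atoms in `COC[C:1]([C-:4](S(C)(=O)=O)[N+:7](C)=[CH2:5])=[O:3]>>COC[C:1]1=[C:4](S(C)(=O)=O)[N:7](C)[CH2:5][O:3]1`? C5 is a methylene end, double-bonded to N7, and N7 also bears a methyl group. C4 bears a methylsulfonyl group. C1 bears a methoxymethyl group and is double-bonded to O3.

As drawn, from left to right, this step is a ring closure of an acyl azomethine ylide to a 4-oxazoline.

What is each molecule? The left side is an open chain with two formal charges on neighbouring atoms: positive on N7, negative on C4. The molecule as a whole is neutral. The right side is a five-membered ring holding one oxygen and one nitrogen, and it carries no formal charge.

Which bonds are new, and which are gone? O3 and C5 stand apart on the left and are joined on the right: C5-O3 forms. No connection between two atoms is lost.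

How do the drawn bonds among the reacting atoms differ between the two sides? C1-O3 drops to a single bond. N7-C5 drops to a single bond. C4-C1 rises to a double bond.

What has each atom become? O3 is a carbonyl oxygen on the left and a ring oxygen on the right. N7 is an iminium nitrogen on the left and a neutral ring nitrogen on the right. C1 is a carbonyl carbon on the left and an alkene carbon of the ring on the right.

Both reaction energies are taken between the reactant and the product, each at its lowest located minimum, the reactant side's energy being taken off the product side's; everything here is at B3LYP-D3(BJ)/def2-SVP in the gas phase, the geometries and harmonic frequencies too; throughout this class one molecule becomes another.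

This step's reaction energy: -8.2 kcal/mol in electronic energy, -7.2 kcal/mol with zero-point energy; the correction is +1.0 kcal/mol.

The correction is a change in zero-point energy, the energy that every vibration keeps even at absolute zero: no molecule is gained or lost here, so the correction reflects stiffer or softer vibrations, not more or fewer of them.

Taking every class together, over 17,607 computed steps in which one molecule becomes another, none larger than 26 non-hydrogen atoms, the median of the corrections is 0.0 kcal/mol and four in five fall between -0.9 kcal/mol and +1.9 kcal/mol; so the rule by the count of molecules reads, for a step of no known class: its electronic reaction energy unchanged, with 1.9 kcal/mol as the margin.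

Within the class, over 55 counted steps, the correction has its median at +1.1 kcal/mol; +0.9 kcal/mol to +1.3 kcal/mol holds four of five; this step's own correction lies inside that range.

For a further step of the class: add 1.1 kcal/mol to its electronic reaction energy to obtain the one with zero-point energy; margin 0.2 kcal/mol, and at least four in five of the counted corrections lie that near the median; the two margins come from how far the corrections scatter; the error of the level itself is in neither.

Worked on this step, the rule by the count of molecules keeps -8.2 kcal/mol; the calculation has -7.2 kcal/mol; the two lie 1.0 kcal/mol apart, inside the count's margin of 1.9 kcal/mol.

With the class known, -8.2 kcal/mol plus 1.1 kcal/mol comes to -7.1 kcal/mol, which leaves 0.1 kcal/mol to the computed -7.2 kcal/mol, inside the class's margin of 0.2 kcal/mol; here the class's rule comes nearer.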